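`C=C[N:9]=[N+:1]=[N-:3].c1cncc(C[C:7]#[CH:4])c1`

Bonds to make: N9-C4 and N3-C7, in `C=C[N:9]=[N+:1]=[N-:3].c1cncc(C[C:7]#[CH:4])c1>>C=C[n:9]1[n:1][n:3][c:7](Cc2cccnc2)[cH:4]1`. Both new bonds join a nitrogen to a carbon. No bond has to break in the drawing: every atom of both partners reappears on the right.

One partner is `C=C[N:9]=[N+:1]=[N-:3]`. Its chain runs N9, N1, N3, with the vinyl group on N9, the formal plus charge on N1 and the formal minus charge on N3. The other partner is `[CH:4]#[C:7]Cc1cccnc1`. Its triple bond joins C4 and C7; C4 carries the hydrogen, and C7 carries the methylene group that links to the pyridine ring. So the two ends of the nitrogen chain each meet one end of the triple bond, N9 pairing with C4 and N3 with C7.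

Drawn on the right, `C=C[n:9]1[cH:4][c:7](Cc2cccnc2)[n:3][n:1]1` has a five-membered ring of three nitrogens and two carbons, with the vinyl group on one ring nitrogen and the methylene group on a ring carbon. In that ring, N9 is bonded to N1 and C4, N3 to N1 and C7, and C4 to C7. C4 still carries its hydrogen, and C7 its methylene group. The drawing has C4-C7 as a triple bond on the left and a ring bond on the right, and N1-N3 stays a link between the same two atoms.

As drawn, from left to right, this step is a 1,3-dipolar cycloaddition of an azide to an alkyne.

Convention for these notes: energies are given in electronic energy at B3LYP-D3(BJ)/def2-SVP in the gas phase and a barrier is counted from the complex of the two partners, unless something else is named. Also, the bond orders are of Wiberg's kind, in the IAO basis. Along the path the bonds change in one stage.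

The atoms to watch are N9 with C4 and N3 with C7. 3% of the way along the stretch of the path in which the bonds change, the electronic energy at B3LYP-D3(BJ)/def2-SVP in the gas phase lies 15.0 kcal/mol above the complex of the two partners; N9-C4 measures 2.45 Å (bond order 0.08), N3-C7 measures 2.54 Å (0.07).

Where does the transition state lie? The transition state is reached at 32% of the stretch of the path in which the bonds change.

How high does it stand? The calculation has a barrier that comes to 20.2 kcal/mol above the complex of the two partners, in electronic energy at B3LYP-D3(BJ)/def2-SVP in the gas phase. Beside it stands a barrier that comes to 25.0 kcal/mol above the complex of the two partners, in electronic energy at ωB97M-V/def2-TZVP//B3LYP-D3(BJ)/def2-SVP in the gas phase.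

How far have the bond changes come at that transition state? Judged by how far the bond changes have come at the transition state, 22% on average (under 40% early, over 60% late), the transition state is early; the per cent of the stretch says where it lies on the way, which is another measure.

Now the same pairs again, N9 with C4 and N3 with C7. 51% of the way along the stretch of the path in which the bonds change, the electronic energy at B3LYP-D3(BJ)/def2-SVP in the gas phase lies 14.5 kcal/mol above the complex of the two partners; N9-C4 measures 2.02 Å (bond order 0.53), N3-C7 measures 1.90 Å (0.60). At 51% of that stretch the path is not yet at its end: the energy there lies 81.0 kcal/mol above the minimum at the product end of the path. The step carries a -66.5 kcal/mol reaction energy between the minima at the two ends of the path, in electronic energy at B3LYP-D3(BJ)/def2-SVP in the gas phase.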